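Which groups sit on the reacting atoms? The reaction as drawn is `CCOC(=O)[C:5](=[CH2:9])[CH2:7][S:8][C:6]#[N:3]>>CCOC(=O)[C:5]([CH2:9][N:3]=[C:6]=[S:8])=[CH2:7]`. C5 carries the ethyl ester group and stands between two methylene carbons, C9 and C7. C5 is double-bonded to the methylene end C9. C7 is joined to S8, and S8 holds the cyano group, with C6 triple-bonded to N3.

What must change? N3-C9 forms and S8-C7 breaks. C6-S8 rises to a double bond, C7-C5 rises to a double bond, N3-C6 drops to a double bond, and C5-C9 drops to a single bond. At the transition state the reacting atoms form a ring of six atoms. As drawn, from left to right, this step is a [3,3]-sigmatropic rearrangement of an allylic cyanate or thiocyanate to an isocyanate or isothiocyanate.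

How high should the barrier be, and which way should the energy go? The forecaster reasoned that sulfur was large and polarizable and that its bond to C7 was weak. The forecaster expected the ester group on C5 to loosen that bond slightly and to ease the barrier a little. The forecaster thought that a carbon-nitrogen sigma bond was stronger than the carbon-sulfur bond lost. The ester group should stay conjugated with the alkene in both isomers. The forecaster concluded that the heteroatom bond swap would make the step clearly downhill.

So how high is the barrier? Unless something else is named, barriers are counted from the reactant at its lowest located minimum and given in electronic energy, in the gas phase, at ωB97M-V/def2-TZVP//B3LYP-D3(BJ)/def2-SVP. The calculation gives a barrier of 26.3 kcal/mol above the reactant at its lowest located minimum, in electronic energy at ωB97M-V/def2-TZVP//B3LYP-D3(BJ)/def2-SVP in the gas phase. The blind forecast of 26.0 kcal/mol for the barrier in electronic energy above the reactant at its lowest located minimum at ωB97M-V/def2-TZVP//B3LYP-D3(BJ)/def2-SVP in the gas phase came out 0.3 kcal/mol too low, which counts as a hit.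

What does the kind of energy do to that figure? The first entry is a barrier of 25.8 kcal/mol above the reactant at its lowest located minimum, in electronic energy with zero-point energy at ωB97M-V/def2-TZVP//B3LYP-D3(BJ)/def2-SVP in the gas phase. Next comes a barrier of 25.3 kcal/mol above the reactant at its lowest located minimum, in enthalpy at ωB97M-V/def2-TZVP//B3LYP-D3(BJ)/def2-SVP in the gas phase. The free energy of activation is the difference in Gibbs free energy between the saddle point and the reactant, the quantity that enters a rate. Its harmonic form gives a barrier of 26.8 kcal/mol above the reactant at its lowest located minimum, in free energy (harmonic, 1 atm) at ωB97M-V/def2-TZVP//B3LYP-D3(BJ)/def2-SVP in the gas phase. Separate treatment of the low modes, at the other standard state, brings a barrier of 26.5 kcal/mol above the reactant at its lowest located minimum, in free energy (low modes after Grimme, 1 M) at ωB97M-V/def2-TZVP//B3LYP-D3(BJ)/def2-SVP in the gas phase.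

What does the level of theory do? Level after level on the same structures (the saddle point and the minima on both sides, from B3LYP-D3(BJ)/def2-SVP), the barrier in electronic energy above the reactant at its lowest located minimum in the gas phase reads 18.6 kcal/mol at B3LYP-D3(BJ)/def2-SVP, 19.4 kcal/mol at B3LYP-D3(BJ)/def2-TZVP, 24.8 kcal/mol at M06-2X/6-311+G(d,p), 25.4 kcal/mol at M06-2X/def2-TZVP and 26.3 kcal/mol at ωB97M-V/def2-TZVP. A change of functional comes next: going from B3LYP-D3(BJ)/def2-SVP to M06-2X/def2-TZVP//B3LYP-D3(BJ)/def2-SVP, in electronic energy in the gas phase, raises the barrier, counted from the reactant at its lowest located minimum, by 6.8 kcal/mol.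

And the medium? Going from the gas phase to the SMD (solvation model based on density) continuum model of acetonitrile at B3LYP-D3(BJ)/def2-SVP, in electronic energy, moves the barrier, counted from the reactant at its lowest located minimum, by 0.3 kcal/mol: the two values count as about the same. The second solvent comes next. Going from the gas phase to the SMD (solvation model based on density) continuum model of toluene at B3LYP-D3(BJ)/def2-SVP, in electronic energy, moves the barrier, counted from the reactant at its lowest located minimum, by 0.6 kcal/mol: the two values count as about the same.

Where does the step lead? The path ends at a reaction energy of -3.5 kcal/mol between the minima at the two ends of the path, in electronic energy at ωB97M-V/def2-TZVP//B3LYP-D3(BJ)/def2-SVP in the gas phase. The blind forecast of -9.0 kcal/mol for the reaction energy in electronic energy between the reactant and the product, each at its lowest located minimum at ωB97M-V/def2-TZVP//B3LYP-D3(BJ)/def2-SVP in the gas phase came out 5.2 kcal/mol too low.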